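Begin with the groups you can read off the left-hand structure: one carbon carries a methyl group, a hydrogen, a vinyl group and an oxygen, and that oxygen carries a cyano group. Here is the reaction as drawn: `C[C@H:2]([CH:7]=[CH2:6])[O:4][C:9]#[N:8]>>C/[CH:2]=[CH:7]/[CH2:6][N:8]=[C:9]=[O:4]`. As drawn, from left to right, this step is a [3,3]-sigmatropic rearrangement of an allylic cyanate or thiocyanate to an isocyanate or isothiocyanate.

What exactly do you have in the reactant? C2 is a stereocentre, and it bears the methyl group, one hydrogen, O4 and C7. C7 is the inner carbon of the vinyl group, double-bonded to the methylene end C6. O4 links C2 to C9, and C9 is triply bonded to N8, so the chain of reacting atoms has C6 at one end and N8 at the other.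

Which bonds change? N8-C6 is the new bond, and O4-C2 breaks. One bond forms, one breaks, and four change their order. C9-O4 rises to a double bond, and so does C2-C7. N8-C9 drops from a triple to a double bond, and C7-C6 drops to a single bond. At the saddle point the reacting atoms form a ring of six atoms: C2, C7, C6, N8, C9 and O4.

What is new in the product? The double bond C2-C7 is drawn trans, with the methyl group on C2 and C6 on C7, and the stereocentre at C2 is gone. C6 now bears N8 and two hydrogens, and C9 carries a double bond to each of N8 and O4.

Both barriers are electronic energies in the gas phase, counted from the reactant at its lowest located minimum, on geometries from B3LYP-D3(BJ)/def2-SVP. The barrier of this step: 20.0 kcal/mol at M06-2X/def2-TZVP; 17.8 kcal/mol at ωB97M-V/def2-TZVP; the move, -2.2 kcal/mol. Eight of ten of the 165 steps of its class computed alike show a move between -2.8 kcal/mol and -1.1 kcal/mol, with a median of -2.2 kcal/mol: this step lies inside that span. In eight of ten or more of these steps the class's median, added to the barrier at M06-2X/def2-TZVP, gave the barrier at ωB97M-V/def2-TZVP to within 1.1 kcal/mol: on a next step of the class computed alike allow for that much. On this step itself 20.0 kcal/mol with the median added gives 17.8 kcal/mol, 0.0 kcal/mol from the 17.8 kcal/mol at ωB97M-V/def2-TZVP: within that allowance.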